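`c1(-c2ccc(C(c3[nH]c4c(n3)cc(c(C(F)(F)F)c4)F)=C3C[CH2:2][N:4]([CH2:1]C3)[C:7]([N:5]([CH3:3])C)=[O:6])cc2)cccc(c1)C#N`

How high is the barrier to turning the urea about C7-N4, and what shape does the molecule take on the way? The molecule is drawn here: `c1(-c2ccc(C(c3[nH]c4c(n3)cc(c(C(F)(F)F)c4)F)=C3C[CH2:2][N:4]([CH2:1]C3)[C:7]([N:5]([CH3:3])C)=[O:6])cc2)cccc(c1)C#N`. A neural network potential named OrbMol v2 gave geometries and energies. Carbon C7 carries O6, the dimethylamino nitrogen N5 and the ring nitrogen N4. Nitrogen N4 belongs to a piperidine ring, and its neighbours C1 and C2 are ring methylene groups. The ring carbon opposite N4 carries an exocyclic double bond to a carbon bearing a cyanobiphenyl group and a benzimidazole with fluorine and trifluoromethyl substituents. Carbon C7 and its three neighbours form the urea core, and the turn carries the piperidine ring about C7-N4 while the dimethylamino group stays on C7. No bond forms or breaks: this is a rotation about the bond from carbon to nitrogen in a urea. Before the turn C1 stands on the side of O6, and after the turn C2 does. C1 and C2 are alike in the drawing, so any gap between the ends comes from the shape of the rest. The drawing leaves several questions open. What happens to C7-N4 and to the shape at N4 during the turn, how does the dimethylamino side respond, and do the two ends share one energy? Before the turn C7-N4 is 1.38 Å, at the transition state 1.43 Å, after the turn 1.40 Å. The dihedral angle O6-C7-N4-C2 goes from about 135° through 65° at the transition state to about 10°. The torsion O6-C7-N4-C1 moves from about -5° through -66° at the saddle point to about -125°. At the saddle point both groups on N4 lean toward O6, one on each face of the carbonyl plane. At the transition state the sum of the three bond angles at N4 comes to about 340°; it is 348° before the turn and 344° after the turn. Just one of the two paths over the top was computed. At the saddle point C7-N5 stands at 1.35 Å; it is 1.36 Å before the turn and 1.36 Å after the turn. Before the turn the tilt about N5-C7, counted from flat, is about 10°, at the transition state about 0°, after the turn about 5°. OrbMol v2 was trained to match ωB97M-V/def2-TZVPD. C7-O6 keeps the value 1.23 Å from start to end. Gas-phase electronic energy is meant, counted from the first minimum, unless noted. The turn passes through a saddle point 9.3 kcal/mol above the start in electronic energy and carries a barrier of 9.2 kcal/mol in free energy (298 K, one atmosphere, Grimme's treatment of low modes). The barrier rests on a single starting conformer. The step ends 4.3 kcal/mol above its start in electronic energy. In free energy at 298 K, the end minus the start is 3.8 kcal/mol. The saddle point also sets a barrier of 5.0 kcal/mol in electronic energy for the way back.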